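As drawn in `N/[CH:7]=[CH:1]/[N:5](N)[CH:3]=O>>N[CH:7]([CH:3]=O)/[CH:1]=[N:5]/N`, an amino group sits on C7 and the nitrogen N5 sits on C1, at the two ends of a carbon-carbon double bond. Steps of two public data sets, computed anew, with the same pattern of forming, breaking and order-changing bonds between the same elements make up its class. The reactant is an open chain with no ring in it. Its double bond between C1 and C7 is drawn trans, with the amino group on C7 on the opposite side from N5 on C1, and each of these two carbons carries one hydrogen. N5 has three neighbours and no hydrogen: C1, the nitrogen of a second amino group, and C3, the carbon of a formyl group. C3 carries one hydrogen and a doubly bonded oxygen. C7 stands next to C1, and C1 next to N5. In this step the formyl group passes from N5 to C7. The new bond is C3-C7, and N5-C3 breaks. N5-C1 rises to a double bond, and C1-C7 drops to a single bond. The hydrogens stay on their atoms, and the nitrogen-nitrogen bond and the carbon-oxygen double bond of the formyl group stay in place, so reactant and product are isomers. At the saddle point the reacting atoms C3, N5, C1 and C7 form a ring of four atoms, with C3 between N5 and C7. New in the product is a carbon-nitrogen double bond, drawn trans, with C7 on the opposite side from the amino group on N5. C7 is now a saturated carbon that bears one hydrogen, its amino group, the formyl group and C1, and it is drawn with no configuration. Barriers from the minimum at the reactant end of the path, in electronic energy, in the gas phase, on geometries optimised at B3LYP-D3(BJ)/def2-SVP. At M06-2X/def2-TZVP this step's barrier is 71.2 kcal/mol, at ωB97M-V/def2-TZVP 71.5 kcal/mol: a move by +0.3 kcal/mol. That move has a median of -1.6 kcal/mol in its class (196 steps computed alike) and runs from -2.2 kcal/mol to 0.0 kcal/mol in eight of ten: this step lies over the upper end of that span. What to allow for on a next step of this class computed alike: 1.6 kcal/mol around the barrier at M06-2X/def2-TZVP with the class's median added, as in eight of ten or more of these steps. On this step itself 71.2 kcal/mol with the median added gives 69.6 kcal/mol, 1.9 kcal/mol from the 71.5 kcal/mol at ωB97M-V/def2-TZVP: outside that allowance; with nothing added the two barriers lie 0.3 kcal/mol apart; this step is itself among the 196 steps counted.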